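Which bonds have to be made and broken in `C[C:5]#[N+:7][C-:2](C1CC1)[C:6](C)=[O:8]>>C[c:5]1[n:7][c:2](C2CC2)[c:6](C)[o:8]1`?

As drawn, from left to right, this step is a ring closure of a C-acyl nitrile ylide to an oxazole.

One bond is new on the product side. C5-O8 forms, joining the carbonyl oxygen O8 to C5, the carbon of the carbon-nitrogen triple bond. Nothing breaks outright, and every other drawn change is a change of bond multiplicity.

Which multiplicities change, with the ring of the product written with localised double bonds? C5-N7 is a triple bond in the reactant and drops to a double bond in the product. C6-O8, the carbonyl double bond, drops to a single bond. C2-C6, a single bond in the reactant, rises to a double bond.

What is each molecule? The reactant carries a chain of five atoms in the order C5, N7, C2, C6, O8, with C5 and O8 as its two ends. It is neutral overall, with a formal plus charge on N7 and a formal minus charge on C2. The product is a neutral five-membered ring holding one oxygen and one nitrogen, and it has shed both formal charges.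

What sits at the carbons of that chain? C5 carries a methyl group, C2 a cyclopropyl group and C6 a second methyl group.

The class is one in which one molecule becomes another; the geometries, the harmonic frequencies and the energies all come from one level, B3LYP-D3(BJ)/def2-SVP in the gas phase; the two reaction energies told here are taken between the reactant and the product, each at its lowest located minimum, as the product side's energy less the reactant side's; 298.15 K, every species an ideal gas at 1 atm; the entropy term means minus the temperature times the entropy of the product side less that of the reactant side, so lost entropy shows as a plus.

This step's reaction energy: -43.2 kcal/mol in electronic energy, -38.9 kcal/mol in free energy; the correction is +4.3 kcal/mol.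

Of this correction +1.6 kcal/mol is zero-point energy and thermal enthalpy and +2.7 kcal/mol the entropy term.

Leaving the class aside and counting all 17,607 computed steps in which one molecule becomes another, none larger than 26 non-hydrogen atoms, the corrections centre on a median of +0.1 kcal/mol, with four in five between -1.6 kcal/mol and +3.1 kcal/mol; a step of an unknown class can go by the rule by the count of molecules: its electronic reaction energy alone, with a margin of 3.0 kcal/mol.

Within the class, over 54 counted steps, the correction has its median at +4.0 kcal/mol; +2.9 kcal/mol to +4.7 kcal/mol holds four of five; the step told here stands inside that range.

For a further step of the class: add 4.0 kcal/mol to its electronic reaction energy to obtain the one in free energy; margin 1.1 kcal/mol, and at least four in five of the counted corrections lie that near the median; both margins are on the correction between the two kinds of energy, neither on the level's own error.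

Worked on this step, the rule by the count of molecules keeps -43.2 kcal/mol; the calculation has -38.9 kcal/mol; the two lie 4.3 kcal/mol apart, outside the count's margin of 3.0 kcal/mol.

The class's rule on this step: -43.2 kcal/mol plus 4.0 kcal/mol gives -39.2 kcal/mol, which lies 0.3 kcal/mol from the computed -38.9 kcal/mol, inside the class's margin of 1.1 kcal/mol; of the two the class's rule lands nearer. This step's electronic reaction energy is better taken from ωB97M-V/def2-TZVP, which on the same geometries gives -51.8 kcal/mol.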